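What sits on the reacting atoms as drawn? The step is `COC(=O)c1ccc([C:3](=O)[O:8]/[CH:1]=[CH:6]\[C:9](C)=[O:5])cc1>>COC(=O)c1ccc([C:3](=O)[O:5]/[C:9](C)=[CH:6]\[CH:1]=[O:8])cc1`. As drawn, from left to right, this step is a 1,5-shift of an acyl group between the two oxygens of an enol ester of a 1,3-dicarbonyl compound.

The acyl carbon C3 carries a doubly bonded oxygen, a benzene ring and O8. That ring bears a methyl ester group in the para position to C3. O8 links C3 to the enol carbon C1, which bears one hydrogen and a double bond to C6. C6 also bears one hydrogen and joins the ketone carbon C9, which bears a methyl group and a double bond to O5. Across the double bond between C1 and C6, O8 and C9 stand cis.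

What lies between the two oxygens? Read from O8 to O5, the chain runs through C1, C6 and C9: three carbons, with C3 attached at the O8 end alone.

Which bonds to C3 change? O5-C3 forms and O8-C3 breaks. C3 passes from O8 to O5, and it keeps its doubly bonded oxygen and its benzene ring.

What happens along the chain? All four of its bonds change order. O5-C9 drops to a single bond, C9-C6 rises to a double bond, C6-C1 drops to a single bond, and C1-O8 rises to a double bond.

What is new in the product? In `COC(=O)c1ccc([C:3](=O)[O:5]/[C:9](C)=[CH:6]\[CH:1]=[O:8])cc1`, O5 is the ester oxygen and C9 is the enol carbon, still bearing its methyl group. C1 is now an aldehyde carbon, with O8 as its carbonyl oxygen. Across the new double bond between C9 and C6, O5 and C1 stand cis.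

Barriers from the reactant at its lowest located minimum, in electronic energy, in the gas phase, on geometries optimised at B3LYP-D3(BJ)/def2-SVP. From B3LYP-D3(BJ)/def2-SVP to ωB97M-V/def2-TZVP this step's barrier goes from 18.9 kcal/mol to 20.0 kcal/mol: by +1.1 kcal/mol. Eight of ten of the 160 steps of its class computed alike show a move between +1.0 kcal/mol and +2.9 kcal/mol, with a median of +1.8 kcal/mol: this step lies inside that span. What to allow for on a next step of this class computed alike: 1.1 kcal/mol around the barrier at B3LYP-D3(BJ)/def2-SVP with the class's median added, as in eight of ten or more of these steps. For this step the sum is 20.7 kcal/mol and the barrier at ωB97M-V/def2-TZVP 20.0 kcal/mol: 0.7 kcal/mol apart, within the allowance.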